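On seeing the two molecules, the forecaster thought of a four-centre addition, in which the amide carbon-nitrogen link would be laid across the double bond of an amino-substituted alkene in a single motion. The structures are `C[NH:4][CH:9]=O` and `[CH2:8]=[C:6](C)N`, and the product is `C[NH:4][CH2:8][C:6](C)(N)[CH:9]=O`. As for the names used from here on, partner A is `C[NH:4][CH:9]=O`, which bears N4 and C9, and partner B is `[CH2:8]=[C:6](C)N`, which bears C6 and C8. Reading the drawn structures, C9-C6 forms, N4-C8 forms and N4-C9 breaks. The formyl group ends up on the carbon that already carries the methyl and the amino group, and the methylamino group ends up on the former methylene end.

The forecaster reasoned that a four-membered ring of reacting atoms should be a poor way through for a thermal process. It reasoned further that the polarity of the two molecules would work against the required pairing. In the forecaster's view the terminal carbon of the alkene should be the nucleophilic end, and the carbonyl carbon of the amide should be the electrophilic one. The forecaster argued that the natural union would join these two, whereas the reaction at hand would join each to the other molecule's other end. The forecaster also thought that the amide carbon-nitrogen bond would be stiffened by sharing of the nitrogen lone pair with the carbonyl group, so that it should resist cleavage. From these points the forecaster concluded that the barrier should be high.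

On geometry, the forecaster pictured a ring about even in its two forming bonds. It expected the carbon-carbon contact to be the longer of the two, since the forecaster judged that the methyl and amino groups would keep the incoming formyl carbon at a distance. It expected the carbon-nitrogen contact to be somewhat shorter. With making and breaking both guessed to be about midway, the forecaster concluded that the transition state should lie in the central region.

Now to the optimised saddle point, where the reacting atoms form a ring of four atoms and the vibrational analysis has a single imaginary frequency of 709i cm-1. The new carbon-carbon contact comes out as C9-C6 at 2.00 Å at the transition state, on its way to C9-C6 at 1.53 Å at the product end of the path. The blind forecast of 2.15 Å for C9-C6 at the transition state was 0.15 Å too long, which counts as a hit. On the nitrogen side the structure has N4-C8 at 1.94 Å. The forecast of 2.05 Å for N4-C8 was 0.11 Å too long, which counts as a hit. The amide bond starts as N4-C9 at 1.36 Å at the reactant end of the path and stands as N4-C9 at 1.55 Å at the transition state.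

How high is the climb? A word on conventions: what follows is electronic energy at ωB97M-V/def2-TZVP on geometries from B3LYP-D3(BJ)/def2-SVP in the gas phase wherever nothing else is named, with each barrier counted from the separated molecules. Bending the two molecules into shape is one part of the cost, and the electronic distortion energy of partner A at B3LYP-D3(BJ)/def2-SVP in the gas phase, 28.8 kcal/mol, is larger than that of partner B, 20.0 kcal/mol. Between the bent molecules the analysis finds an electronic interaction energy of 11.1 kcal/mol between the two distorted partners at the transition state at B3LYP-D3(BJ)/def2-SVP in the gas phase. Across the three methods, on the geometries optimised at B3LYP-D3(BJ)/def2-SVP, the saddle point's and those of the minima on both sides, the barrier in electronic energy above the separated molecules in the gas phase comes to 59.8 kcal/mol at B3LYP-D3(BJ)/def2-SVP, 63.3 kcal/mol at M06-2X/def2-TZVP and 62.9 kcal/mol at ωB97M-V/def2-TZVP. The blind forecast of 48.0 kcal/mol for the barrier in electronic energy above the separated molecules at ωB97M-V/def2-TZVP//B3LYP-D3(BJ)/def2-SVP in the gas phase was 14.9 kcal/mol too low.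

There remains the question of where on the path the saddle point sits. For this, the bond orders are of Wiberg's kind, in the IAO basis, at B3LYP-D3(BJ)/def2-SVP. By that count C9-C6 has covered 45% of the way to its product bond order at the transition state, and N4-C8 has covered 46% of the way to its product bond order. For the amide bond, N4-C9 has covered 36% of the way to its product bond order. Over the whole set, the three forming and breaking bonds have made 42% of their change in bond order on average. The blind forecast that the transition state would be central holds: the transition state is central.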